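`O=c1o[cH:9][cH:8][cH:5][cH:7]1.CC(=O)/[CH:4]=[CH:2]/Cl>>CC(=O)[C@@H:4]1[C@@H:9]2OC(=O)[C@@H:7]([CH:5]=[CH:8]2)[C@H:2]1Cl`

`O=c1o[cH:9][cH:8][cH:5][cH:7]1.CC(=O)/[CH:4]=[CH:2]/C(F)(F)F>>CC(=O)[C@H:4]1[C@H:9]2OC(=O)[C@H:7]([CH:5]=[CH:8]2)[C@@H:2]1C(F)(F)F`

Read from left to right, both reactions drawn here are of one class: each is a Diels-Alder reaction of a 2-pyrone with an alkene.

The chloro member and the trifluoromethyl member use the same diene, the pyrone `O=c1[cH:7][cH:5][cH:8][cH:9]o1`, and in both the alkene carries an acetyl group on C4, drawn trans across the C2-C4 double bond to the group on C2. The pyrone is a six-membered ring holding one oxygen atom and a lactone carbonyl. Its other four ring carbons run in the order C7, C5, C8, C9: C7 stands beside the carbonyl carbon and C9 beside the ring oxygen, with double bonds drawn at C7-C5 and C8-C9.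

In both members two bonds form: C7-C2 and C9-C4. The alkene thus adds across the two ends of the diene, and a new six-membered carbon ring closes. C7-C5, C8-C9 and C2-C4 each drop to a single bond, and C5-C8 rises to a double bond.

The one group that is changed stands on C2: chlorine in the chloro member, a trifluoromethyl group in the trifluoromethyl member. C2 is itself a reacting atom, the alkene carbon that takes the new bond to C7.

Each product is a bridged lactone with C7 and C9 as bridgeheads. Three two-atom bridges join them: C5-C8, C2-C4, and the ring oxygen with the carbonyl carbon. The changed group and the acetyl group end up on neighbouring carbons of the C2-C4 bridge.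

No structure is optimised anew for either level: the geometries are those of B3LYP-D3(BJ)/def2-SVP; the numbers compared are electronic energies in the gas phase; both members' barriers are counted from the separated molecules; no lower barrier is named where the two lie within 1.0 kcal/mol.

The chloro member comes to a barrier of 16.3 kcal/mol at B3LYP-D3(BJ)/def2-SVP, the trifluoromethyl member to one of 11.7 kcal/mol, a gap of 4.6 kcal/mol with the trifluoromethyl member as the lower.

At ωB97M-V/def2-TZVP the barrier is 20.2 kcal/mol for the chloro member and 16.6 kcal/mol for the trifluoromethyl member, a gap of 3.6 kcal/mol with the trifluoromethyl member as the lower.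

Between B3LYP-D3(BJ)/def2-SVP and ωB97M-V/def2-TZVP the two barriers move by +3.9 kcal/mol (the chloro member) and +4.9 kcal/mol (the trifluoromethyl member); the gap, the trifluoromethyl member's barrier less the chloro member's, goes from -4.6 kcal/mol to -3.6 kcal/mol: a move of 1.0 kcal/mol.

Over 178 counted pairs, made of 125 reactions of this class, the median size of a barrier's move is 4.4 kcal/mol, that of a gap's move 0.5 kcal/mol; 1.1 kcal/mol or less is the move of eight gaps in ten; of the 128 pairs whose gap is called at B3LYP-D3(BJ)/def2-SVP, the order at ωB97M-V/def2-TZVP is the same in 114, the reverse in 1 and too close to call in 13; this pair is one of those counted.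

When a further pair of the class is taken up, the gap at ωB97M-V/def2-TZVP is usually found within 1.1 kcal/mol of the gap at B3LYP-D3(BJ)/def2-SVP; the barriers themselves move at least twice as far: 4.4 kcal/mol in the median against 0.5 kcal/mol; none of these numbers says how accurate either level is.

Here the gap moves by 1.0 kcal/mol, which is within the allowance of 1.1 kcal/mol; the pair's order holds: the trifluoromethyl member has the lower barrier at B3LYP-D3(BJ)/def2-SVP and at ωB97M-V/def2-TZVP.

How often such an estimate holds was counted on some computed cases of the class; for further cases it may hold less often.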